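`C[c:1]1[n:9][n:11][cH:10][n:4][n:8]1.O=[N+]([O-])/[CH:5]=[CH:2]/C1CC1>>C[C@:1]12[N:9]=[N:11][C@H:10]([N:4]=[N:8]1)[C@H:5]([N+](=O)[O-])[C@H:2]2C1CC1`

`C[c:1]1[n:9][n:11][cH:10][n:4][n:8]1.CC/[CH:2]=[CH:5]/[N+](=O)[O-]>>CC[C@H:2]1[C@@:1]2(C)[N:9]=[N:11][C@H:10]([N:4]=[N:8]2)[C@@H:5]1[N+](=O)[O-]`

One class holds both reactions shown: taken from left to right as drawn, either one is a Diels-Alder reaction of an azine with an alkene or allene.

One group separates the two reactions: the cyclopropyl member carries a cyclopropyl group on C2, and the ethyl member carries an ethyl group there. On the left-hand side of each reaction stand two molecules. One is the same in both members: `C[c:1]1[n:9][n:11][cH:10][n:4][n:8]1`, a six-membered ring of four nitrogen atoms and the two carbon atoms C1 and C10, with a methyl group on C1. The other is an alkene, with C2 and C5 as its two carbon atoms and a nitro group on C5. On the right-hand side stands one molecule, a bicyclic adduct. C1 and C10 are its bridgeheads, and three bridges of two atoms each link them: N9-N11, N8-N4 and C2-C5.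

The right-hand side has two bonds that the left-hand side lacks: C1-C2 and C10-C5. No pair of bonded atoms is parted. C2-C5 is a double bond on the left-hand side and a single bond on the right-hand side. C1-N8, C1-N9, N4-C10 and N11-C10 are single bonds in the adduct, where N8-N4 and N9-N11 are double bonds.

The changed group sits directly on C2 on both sides, and C2 is an atom whose bonds change. On the left-hand side C2 is bonded to C5 alone among the reacting atoms; on the right-hand side it is bonded to both C5 and C1.

Right-hand side less left-hand side, taken between the separate, relaxed molecules of the two sides: that is either member's reaction energy; a difference of 1.0 kcal/mol or less is too close to call; above that, the lower reaction energy is the more negative or less positive one; the same structures, those optimised in the gas phase, are used in both media; the four reaction energies are electronic energies, computed at B3LYP-D3(BJ)/def2-SVP.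

In the gas phase the cyclopropyl member shows a reaction energy of -17.3 kcal/mol, the ethyl member one of -18.2 kcal/mol; the two differ by 0.9 kcal/mol: too close to call.

For the reaction energy in a conductor-like polarizable continuum model of toluene the calculation returns -15.1 kcal/mol for the cyclopropyl member and -16.6 kcal/mol for the ethyl member, so that the ethyl member lies 1.5 kcal/mol lower.

Run the ethyl member's reaction forwards and the cyclopropyl member's backwards, on paper: the energy of that exchange is the ethyl member's reaction energy less the cyclopropyl member's.

From the gas phase to the conductor-like model of toluene, +2.2 kcal/mol is the shift of the cyclopropyl member's reaction energy and +1.6 kcal/mol that of the ethyl member's; that takes the difference from -0.9 kcal/mol to -1.5 kcal/mol: a change of 0.6 kcal/mol.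

Within the class (319 counted pairs from 277 reactions), the median sizes are 0.9 kcal/mol for the shift of a reaction energy and 0.4 kcal/mol for the change of a difference; in eight pairs out of ten the change stays at 0.7 kcal/mol or less; a lower member can be named in the gas phase in 233 pairs: in the conductor-like model of toluene the same member is lower in 217, the other in none, and the call is too close in 16; the pairs counted for the class include this pair.

For one more pair from the class, no correction is applied: the difference in the gas phase is taken over in the conductor-like model of toluene, and eight times out of ten that misses by 0.7 kcal/mol or less; the lower member stays the lower in 217 of 233 pairs that can be ranked; a difference changes by 0.4 kcal/mol in the median, a reaction energy on its own shifts by 0.9 kcal/mol: at least twice as much; the counts compare one setting with the other and give no verdict on the continuum model.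

This pair: a change of 0.6 kcal/mol in the difference, within the 0.7 kcal/mol that covers eight pairs in ten; and a ranking is possible in the conductor-like model of toluene (the ethyl member lower) but not in the gas phase.

How often such an estimate holds was counted on some computed cases of the class; for further cases it may hold less often.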